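`C[C:2](C)([S@@+:3](c1ccccc1F)[CH2-:4])[CH3:8]>>Fc1ccccc1[S:3][CH3:4].C[C:2](C)=[CH2:8]`

`C[C:2](C)([S@@+:3](c1ccc(C#N)cc1)[CH2-:4])[CH3:8]>>N#Cc1ccc([S:3][CH3:4])cc1.C[C:2](C)=[CH2:8]`

The pair shown is made of two reactions of a single class: each time, from left to right as drawn, an alpha',beta elimination of a free sulfonium ylide over five centres, the ylide carbon taking the beta hydrogen, giving an alkene and a sulfide.

The single change between the two structures is the aryl group on S3: the 2-fluorophenyl member has a fluorine on a ring carbon adjacent to the one bound to S3, and the 4-cyanophenyl member has a cyano group on the ring carbon opposite the one bound to S3. The left-hand side of each reaction is one molecule, a sulfonium ylide. Its S3 bears a formal positive charge and is bound to the aryl group, to C4, a methylene carbon with a formal negative charge, and to C2, the quaternary carbon of a tert-butyl group. C8 is one of the three methyl carbons on C2 and carries H8. The right-hand side of each reaction is two neutral molecules: a sulfide, whose S3 is bound to the aryl group and to the methyl carbon C4, and an alkene containing C2 and C8. In both members, H8-C4 is a new bond, H8-C8 and C2-S3 are lost, and C8-C2 rises to a double bond. The aryl group stands on S3 on both sides of each reaction, so it stands on an atom whose bonds change. The path from S3 to the fluorine passes two ring carbons, and the path from S3 to the cyano group passes four.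

What is compared throughout is the electronic reaction energy at B3LYP-D3(BJ)/def2-SVP; for both members the reaction energy is taken between the separate, relaxed molecules of the two sides, right-hand side less left-hand side; lower means more negative or less positive, and a lower member is named only where the two differ by more than 1.0 kcal/mol; the same structures, those optimised in the gas phase, are used in both media. The 2-fluorophenyl member's reaction energy in the gas phase amounts to -31.9 kcal/mol, the 4-cyanophenyl member's to -34.2 kcal/mol: the 4-cyanophenyl member is lower in reaction energy by 2.3 kcal/mol. In a conductor-like polarizable continuum model of toluene the reaction energy of the 2-fluorophenyl member is -32.3 kcal/mol and that of the 4-cyanophenyl member -34.7 kcal/mol; the two differ by 2.4 kcal/mol, with the 4-cyanophenyl member the lower. Run the 4-cyanophenyl member's reaction forwards and the 2-fluorophenyl member's backwards, on paper: the energy of that exchange is the 4-cyanophenyl member's reaction energy less the 2-fluorophenyl member's. On going from the gas phase to the conductor-like model of toluene the reaction energy of the 2-fluorophenyl member shifts by -0.4 kcal/mol, the one of the 4-cyanophenyl member by -0.5 kcal/mol; the difference reads -2.3 kcal/mol in the gas phase and -2.4 kcal/mol in the conductor-like model of toluene and so changes by 0.1 kcal/mol. For 45 counted pairs from 38 reactions of the class, the median shift of a reaction energy is 0.5 kcal/mol in size, the median change of a difference 0.2 kcal/mol; eight in ten differences change by 0.5 kcal/mol or less; of 33 pairs with a lower member in the gas phase, that member is still the lower in the conductor-like model of toluene in 32, the other one in none, and the call is too close in 1; this pair was itself counted for the class. If a further pair from the class is to be judged, take the difference in the conductor-like model of toluene to be its value in the gas phase: within 0.5 kcal/mol of that value eight times out of ten; in 32 of the 33 ranked pairs the lower member stays the same; single reaction energies are shifted at least twice as much, 0.5 kcal/mol against 0.2 kcal/mol in the median; the counts compare one setting with the other and give no verdict on the continuum model. This pair's own difference changes by 0.1 kcal/mol between the two settings, within the rule's 0.5 kcal/mol; the ranking is the same both times: the 4-cyanophenyl member lies lower in the gas phase and in the conductor-like model of toluene.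

How often such an estimate holds was counted on some computed cases of the class; for further cases it may hold less often.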